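The question is how high the barrier of the step `CC[C:1]1=[CH:4][CH:7]=[CH:6]C1.N#C[C:5]#[C:2]C#N>>CC[C@@:1]12C[C@@H:6]([CH:7]=[CH:4]1)[C:2](C#N)=[C:5]2C#N` is, how far that barrier depends on the kind of calculation, and what this step says for a next one of its class. As drawn, from left to right, this step is a Diels-Alder reaction with an alkyne as the dienophile. In `CC[C:1]1=[CH:4][CH:7]=[CH:6]C1`, a five-membered carbon ring, an ethyl group sits on C1, one end of the diene, and C1 bears no hydrogen. The other end of the diene, C6, bears one hydrogen, and C4 and C7 between the two ends bear one hydrogen each. The two ends are therefore unlike as drawn. The one saturated ring carbon, a methylene, is bonded to both C1 and C6 and stands outside the chain of reacting atoms. The drawn double bonds of the diene are C1-C4 and C7-C6, joined through the single bond C4-C7. In `N#C[C:5]#[C:2]C#N`, the triple bond C5-C2 carries a cyano group on each carbon, and neither carbon bears a hydrogen. Two bonds form: C1-C5 forms between the ethyl-bearing end of the diene and one alkyne carbon, and C6-C2 forms between the other end and the second alkyne carbon. C1-C4 and C7-C6 each drop to a single bond, C4-C7 rises to a double bond, and C5-C2 drops from a triple to a double bond. At the saddle point the reacting atoms C1, C4, C7, C6, C2 and C5 form a ring of six atoms. The product `CC[C@:1]12[CH:4]=[CH:7][C@H:6](C1)[C:2](C#N)=[C:5]2C#N` is bicyclic: C1 and C6 are now bridgeheads, linked by the methylene carbon, by C4 and C7, and by C5 and C2, and C1 now bears four carbons, its ethyl group among them. Counted from the separated molecules: electronic energies, gas phase, geometries from B3LYP-D3(BJ)/def2-SVP throughout. The barrier of this step: 14.3 kcal/mol at B3LYP/def2-SVP; 4.3 kcal/mol at B3LYP-D3(BJ)/def2-SVP; the move, -10.0 kcal/mol. Eight of ten of the 78 steps of its class computed alike show a move between -9.8 kcal/mol and -7.3 kcal/mol, with a median of -8.5 kcal/mol: this step lies under the lower end of that span. For a next step of this class computed alike: add the class's median to the barrier at B3LYP/def2-SVP and allow for 1.3 kcal/mol: in eight of ten or more of these steps the sum lay that near the barrier at B3LYP-D3(BJ)/def2-SVP. This step's own sum, 5.8 kcal/mol, misses its barrier at B3LYP-D3(BJ)/def2-SVP by 1.5 kcal/mol: more than the allowance; with nothing added the two barriers lie 10.0 kcal/mol apart; this step is one of the 78 steps counted.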